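Let us start with what is drawn on the board. The reactant is `[H]/N=C(\C)N(C)OCC`, and with labels on the reacting atoms it is `[H]/N=C(\C)[N:8](C)[O:4][CH2:6]C`. N8 carries three things: a methyl group, the oxygen O4, and the amidine carbon, which itself bears a methyl group and is doubly bonded to an imine nitrogen with one hydrogen. O4 sits between N8 and C6. C6 is the methylene carbon of an ethyl group, so it has two hydrogens and a methyl neighbour. In the product, `[H]/N=C(\C)[N+:8](C)([O-:4])[CH2:6]C`, the ethyl group is on nitrogen, N8 has a formal positive charge and O4 a formal negative one. Two bonds change: C6-O4 breaks and C6-N8 forms. O4 and N8 are bonded to each other in both drawings, so the carbon moves between two adjacent atoms.

What would one expect from the drawings alone? The forecaster reasoned that an unsubstituted primary carbon could only cross by a bridged arrangement shared between O4 and N8. It thought that such an arrangement should be costly for a saturated carbon. The forecaster argued that the amidine carbon would draw the lone pair of N8 toward the imine nitrogen, so that N8 should be a poor partner for the incoming carbon. The forecaster expected a climb toward a charge-separated product, and it reasoned that the transition state should therefore be late. It pictured the oxygen as the better leaving partner, so that C6-O4 would change before C6-N8. The forecaster also expected one passage in a single stage, with a very costly barrier.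

Now we walk along the path, and we need our conventions. For the energies, what follows is electronic energy at B3LYP-D3(BJ)/def2-SVP in the gas phase wherever nothing else is named, with each barrier counted from the minimum at the reactant end of the path. For the bonding, bond orders are Wiberg bond orders in the IAO basis and charges are IAO charges.

We look at the three atoms near the start of the stretch, where the question is how C6 stands between O4 and N8: at 6% of the stretch of the path in which the bonds change the electronic energy at B3LYP-D3(BJ)/def2-SVP in the gas phase is 41.1 kcal/mol above the minimum at the reactant end of the path, with C6-N8 at 2.07 Å (bond order 0.02), C6-O4 at 1.65 Å (0.85).

Next we ask where the top of the profile is and what the two bonds to C6 look like there. In the calculation, at 65% of that stretch the energy is 75.1 kcal/mol, with C6-N8 at 1.86 Å (bond order 0.44), C6-O4 at 1.91 Å (0.37). As a marker on the path, the transition state lies at 65% of the stretch of the path in which the bonds change. That brings us to the position of the saddle point. The blind forecast that the transition state would be late does not hold: judged by how far the bond changes have come, the transition state is central.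

How do the two bonds share the work along the way? For the breaking bond, C6-O4 is half changed at 53% of the stretch of the path in which the bonds change, and for the forming bond, C6-N8 is half changed at 65% of that stretch. On the sequence, the blind forecast that C6-O4 would change before C6-N8 along the path has the numbers leaning in its favour: they put C6-O4 ahead, though not by enough on every measure for a firm call. And for the shape of the whole passage, the forecast that the path would run in one stage holds: along the path the bonds change in one stage.

What remains is the height. The path's own level yields a barrier of 75.1 kcal/mol in electronic energy above the minimum at the reactant end of the path at B3LYP-D3(BJ)/def2-SVP in the gas phase. On the same geometries, the second level returns a barrier of 74.7 kcal/mol in electronic energy above the minimum at the reactant end of the path at ωB97M-V/def2-TZVP//B3LYP-D3(BJ)/def2-SVP in the gas phase. The blind forecast of 52.0 kcal/mol for the barrier in electronic energy above the minimum at the reactant end of the path at B3LYP-D3(BJ)/def2-SVP in the gas phase lies 23.1 kcal/mol under the calculated value.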